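On seeing `C[C:3]([CH:7]=[CH2:9])=[CH2:1].c1cc(C[CH:5]=[O:6])co1>>C[C:3]1=[CH:7][CH2:9][O:6][C@@H:5](Cc2ccoc2)[CH2:1]1`, the forecaster thought of a six-membered ring closing through two new bonds in one uneven event. The step drawn here, read from left to right, is a hetero-Diels-Alder reaction of a diene with a heterodienophile. Here partner A is `[CH2:9]=[CH:7][C:3](=[CH2:1])C`, which bears C1, C3, C7 and C9, and partner B is `[O:6]=[CH:5]Cc1ccoc1`, which bears C5 and O6. The drawing settles the bookkeeping. A methyl group stands on C3, and C5 carries the furylmethyl group. C1-C5 and C9-O6 are the new bonds, which join the ends of the diene to the carbonyl group. C5-O6, C1-C3 and C7-C9 each drop to a single bond, and C3-C7 rises to a double bond. The ring of the product holds C1, C3, C7, C9, O6 and C5.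

The forecaster reasoned that the methyl group on C3 would push electron density toward C1. It reasoned that C1 would thus be the more nucleophilic end of the diene and would attack the electrophilic carbonyl carbon C5. O6 should then close onto C9, the less enriched terminus. The forecaster argued that the C1-C5 contact would drive bond formation. That bond was expected to be clearly the more advanced one at the transition state, and C9-O6 should still be long. The forecaster inferred a length for each contact, with the carbon-oxygen contact the longer of the two. The forecaster judged the furylmethyl group to be a simple alkyl substituent with no electron-withdrawing activation. It reasoned that the carbonyl group would be a modest dienophile, and that the methyl group on the diene would help a little. The forecaster inferred a figure for the uncatalysed barrier from these points. It concluded that one well-formed bond, one long bond and a partly developed double bond between C3 and C7 would place the transition state midway between the separated reactants and the product.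

The calculation locates a transition state with a single imaginary frequency of 549i cm-1, and the path runs in one stage. The reacting atoms form a ring of six atoms there, in an exo arrangement. Now the two forming bonds, one at a time. The carbon-carbon contact comes out with C1-C5 measuring 2.02 Å at the transition state. The forecast of 2.02 Å for C1-C5 came out exactly right, which counts as a hit. The carbon-oxygen contact, on the other side of the ring, has C9-O6 measuring 2.10 Å. The forecast of 2.35 Å for C9-O6 came out 0.25 Å too long. The closed ring of the product has C1-C5 measuring 1.53 Å at the product end of the path and C9-O6 measuring 1.41 Å.

Energy is the next question. Here the level is ωB97X-D/def2-SVP//B3LYP-D3(BJ)/def2-SVP in the gas phase, energies are told in electronic energy and a barrier is measured from the separated molecules, save where something else is named. Across the whole step the calculation arrives at a reaction energy of -33.9 kcal/mol at ωB97X-D/def2-SVP//B3LYP-D3(BJ)/def2-SVP in the gas phase, in electronic energy, between the separate, relaxed molecules of the two sides. The climb to the transition state comes to a barrier of 22.2 kcal/mol at ωB97X-D/def2-SVP//B3LYP-D3(BJ)/def2-SVP in the gas phase, in electronic energy, above the separated molecules. The blind forecast of 28.0 kcal/mol for the barrier in electronic energy above the separated molecules at ωB97X-D/def2-SVP//B3LYP-D3(BJ)/def2-SVP in the gas phase came out 5.8 kcal/mol too high.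

What the two molecules bring to the encounter can be read from their frontier orbitals. Partner A has the HOMO of partner A at -6.4 eV at B3LYP-D3(BJ)/def2-SVP and the LUMO of partner A at -0.7 eV at B3LYP-D3(BJ)/def2-SVP. Partner B has the HOMO of partner B at -6.3 eV at B3LYP-D3(BJ)/def2-SVP and the LUMO of partner B at -0.9 eV at B3LYP-D3(BJ)/def2-SVP. The gap from the HOMO of partner A to the LUMO of partner B at B3LYP-D3(BJ)/def2-SVP, 5.5 eV, and the gap from the HOMO of partner B to the LUMO of partner A at B3LYP-D3(BJ)/def2-SVP, 5.6 eV, are about the same.

Charge and bonding are the remaining questions, and by bond order is meant the Wiberg bond order in the IAO basis, by charge the IAO charge, at B3LYP-D3(BJ)/def2-SVP. Between the two molecules, partner A has given up 0.23 e of charge at the transition state, and partner B has taken up 0.23 e of charge at the transition state. The oxygen of the carbonyl group goes from -0.38 e on O6 at the reactant end of the path to -0.47 e on O6 at the transition state. The carbonyl carbon goes from 0.28 e on C5 at the reactant end of the path to 0.17 e on C5 at the transition state. The forming bonds appear with C1-C5 with a bond order of 0.49 and C9-O6 with a bond order of 0.31. In the carbon chain of partner A the calculation has C1-C3 with a bond order of 1.39, C7-C9 with a bond order of 1.52 and C3-C7 with a bond order of 1.36. The carbonyl bond of partner B shows C5-O6 with a bond order of 1.45. C1-C5 stands at 49% of its change in bond order, and C9-O6 stands at 32% of its change in bond order. The two forming bonds have made 41% of their change in bond order on average. The motion over the barrier has its own division: of the stretching of the two forming bonds in the imaginary mode, C1-C5 makes up 70%. On the place of the transition state along the path, the blind forecast that the transition state would be central holds: the transition state is central.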